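How high is the barrier of `C[C:6]1=[CH:11][CH2:5][CH:4]=[C:1](C(F)F)[CH2:7]1>>C[c:6]1[cH:11][cH:5][cH:4][c:1](C(F)F)[cH:7]1.[H][H]`, and which number do I call the barrier?

That is a good question, so let us take it slowly and begin with the drawing. The carbons that lose hydrogen are C5 and C7, and they carry H5 and H7. C7 stands between C6, which bears the methyl group, and C1, which bears the difluoromethyl group. C5 stands between C11 and C4, and neither of those carries a group. H5-H7 forms, and C5-H5 and C7-H7 break.

The step drawn here, read from left to right, is a loss of dihydrogen from a cyclohexa-1,4-diene to an arene.

Now think ahead, as a forecaster did with only the structures in hand. The forecaster pictured one motion that breaks both bonds. The forecaster reasoned that C5-H5 and C7-H7 would have to stretch a long way before the new ring paid anything back. The forecaster thought the two groups would roughly cancel and leave the barrier close to that of the bare ring. The forecaster judged the gain of the arene ring to be paid for by trading C5-H5 and C7-H7 for H5-H7 and one further ring double bond. It expected that trade to come out close to balanced and slightly downhill.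

Before any number, we need a convention: barriers are counted from the reactant at its lowest located minimum; unless something else is named they are given in electronic energy, in the gas phase, at ωB97M-V/def2-TZVP//B3LYP-D3(BJ)/def2-SVP. On that footing, the calculation gives a barrier in electronic energy above the reactant at its lowest located minimum at ωB97M-V/def2-TZVP//B3LYP-D3(BJ)/def2-SVP in the gas phase that comes to 51.8 kcal/mol. The blind forecast of 45.0 kcal/mol for the barrier in electronic energy above the reactant at its lowest located minimum at ωB97M-V/def2-TZVP//B3LYP-D3(BJ)/def2-SVP in the gas phase lies 6.8 kcal/mol under the calculated value.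

That is one barrier among several, so let us walk through the kinds of energy. Zero-point energy comes first, with a barrier in electronic energy with zero-point energy above the reactant at its lowest located minimum at ωB97M-V/def2-TZVP//B3LYP-D3(BJ)/def2-SVP in the gas phase that comes to 47.2 kcal/mol. Seen from the geometry's own level, going from electronic energy to electronic energy with zero-point energy at B3LYP-D3(BJ)/def2-SVP in the gas phase lowers the barrier, counted from the reactant at its lowest located minimum, by 4.6 kcal/mol. Enthalpy brings a barrier in enthalpy above the reactant at its lowest located minimum at ωB97M-V/def2-TZVP//B3LYP-D3(BJ)/def2-SVP in the gas phase that comes to 46.8 kcal/mol. Then comes free energy, with a barrier in free energy (harmonic, 1 atm) above the reactant at its lowest located minimum at ωB97M-V/def2-TZVP//B3LYP-D3(BJ)/def2-SVP in the gas phase that comes to 47.6 kcal/mol.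

The treatment of low modes after Grimme gives each vibration an entropy between that of a harmonic oscillator and that of a free rotor, closer to the rotor the softer the vibration, while zero-point energy and enthalpy stay harmonic. This treatment yields a barrier in free energy (low modes after Grimme, 1 atm) above the reactant at its lowest located minimum at ωB97M-V/def2-TZVP//B3LYP-D3(BJ)/def2-SVP in the gas phase that comes to 47.5 kcal/mol. Changing the standard state, we find a barrier in free energy (harmonic, 1 M) above the reactant at its lowest located minimum at ωB97M-V/def2-TZVP//B3LYP-D3(BJ)/def2-SVP in the gas phase that comes to 47.6 kcal/mol. Its counterpart is a barrier in free energy (low modes after Grimme, 1 M) above the reactant at its lowest located minimum at ωB97M-V/def2-TZVP//B3LYP-D3(BJ)/def2-SVP in the gas phase that comes to 47.5 kcal/mol.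

Now keep the geometries and change the method. The barrier in electronic energy above the reactant at its lowest located minimum in the gas phase, always with the saddle point and the minima on both sides as optimised at B3LYP-D3(BJ)/def2-SVP, comes to 48.2 kcal/mol at B3LYP-D3(BJ)/def2-SVP, 48.4 kcal/mol at PBE0-D3(BJ)/def2-SVP, 53.3 kcal/mol at ωB97X-D/6-311+G(d,p), 53.3 kcal/mol at ωB97X-D/def2-TZVP and 51.8 kcal/mol at ωB97M-V/def2-TZVP. Pair by pair, in electronic energy in the gas phase, the change from B3LYP-D3(BJ)/def2-SVP to PBE0-D3(BJ)/def2-SVP//B3LYP-D3(BJ)/def2-SVP moves the barrier, counted from the reactant at its lowest located minimum, by 0.2 kcal/mol, which counts as about the same. Next, in electronic energy in the gas phase, the change from B3LYP-D3(BJ)/def2-SVP to ωB97X-D/6-311+G(d,p)//B3LYP-D3(BJ)/def2-SVP raises the barrier, counted from the reactant at its lowest located minimum, by 5.1 kcal/mol. Finally, in electronic energy in the gas phase, the change from B3LYP-D3(BJ)/def2-SVP to ωB97X-D/def2-TZVP//B3LYP-D3(BJ)/def2-SVP raises the barrier, counted from the reactant at its lowest located minimum, by 5.1 kcal/mol.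

Last, let us see where the step leads. The path ends with a reaction energy of 4.0 kcal/mol in electronic energy between the minima at the two ends of the path at ωB97M-V/def2-TZVP//B3LYP-D3(BJ)/def2-SVP in the gas phase. The geometry's functional gives a reaction energy of 0.6 kcal/mol in electronic energy between the minima at the two ends of the path at B3LYP-D3(BJ)/def2-SVP in the gas phase. The calculation also finds a reaction energy of 4.9 kcal/mol in electronic energy between the separate, relaxed molecules of the two sides at ωB97M-V/def2-TZVP//B3LYP-D3(BJ)/def2-SVP in the gas phase. As for the balance of the two sides, the blind forecast of -3.0 kcal/mol for the reaction energy in electronic energy between the separate, relaxed molecules of the two sides at ωB97M-V/def2-TZVP//B3LYP-D3(BJ)/def2-SVP in the gas phase lies 7.9 kcal/mol under the calculated value.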